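Which bonds change in the step `[C@H:8]1(COC(N1SC)=O)c1ccccc1.c1cccc2C([N:2](C(c21)=O)[O:4])=O>>S(C)N1C(=O)OC[C:8]1c1ccccc1.O=C1c2ccccc2C(=O)[N:2]1[OH:4]`, how long are they at the transition state, and how high does the barrier lie?

C8-H8 has to break and H8-O4 has to form. In the reactants H8 is bonded to C8; in the products it is bonded to O4. The drawing shows a hydrogen atom transfer to the phthalimide N-oxyl radical.

The groups around these atoms can be read off the drawing. The substrate contains a five-membered ring made up of a nitrogen, a carbonyl carbon, an oxygen, a methylene carbon and one further carbon. That further carbon is C8, which bears H8 and a phenyl group and is bonded to the ring nitrogen. This nitrogen carries a methylthio group. In the phthalimide oxyl, O4 is bonded to N2, and N2 lies between the two carbonyl groups of its own ring. O4 is the radical centre as drawn, and in the products that centre is C8.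

How long are the two reacting bonds at the saddle point? The computed structure shows lengths of 1.28 Å for H8-O4 and 1.28 Å for C8-H8 at the transition state. For comparison, the calculation returns C8-H8 at 1.10 Å at the path's start and H8-O4 at 0.98 Å at the end of the path.

N2-O4 is drawn single on both sides, so how long is it in each of the three structures? The answer is N2-O4 at 1.25 Å at the path's start, N2-O4 at 1.32 Å at the saddle and N2-O4 at 1.36 Å at the path's end.

Now the energies: gas-phase free energy (Grimme's treatment of low modes, 298 K, 1 atm) is meant, counted from the complex of the two partners. Energies and coordinates were obtained with a neural network potential, OrbMol v2. The potential approximates ωB97M-V with def2-TZVPD. Electronic energies were corrected by a small network trained on like steps at the potential's target DFT level.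

How high does the barrier lie? The hydrogen transfer has a barrier of 16.6 kcal/mol. The start is one located arrangement of the partners, in one conformer, which need not be the lowest.

And what is the balance of the step? The calculation assigns it a 2.3 kcal/mol reaction energy, between the minima at either end, where the products stay together as one complex. The correction enters the electronic energy only, and the thermal terms are the potential's own.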